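Let us put the bonds on the board: in `CC(C)(C)[S@:1](=[O:3])[S:7][CH2:6]c1cccc(F)c1>>CC(C)(C)[S:1][OH:3].Fc1cccc([CH:6]=[S:7])c1`, H6-O3 forms, H6-C6 breaks and S7-S1 breaks. From the drawing, O3 is bonded to S1, H6 to C6, and S7 joins S1 to C6. So H6 passes from C6 to O3, and the molecule comes apart between the two sulfur atoms. On the product side, C6-S7 rises to a double bond and S1-O3 drops to a single bond. The tert-butyl group stays on S1, and the fluorophenyl ring stays on C6. At the saddle point, the reacting atoms H6, O3, S1, S7 and C6 form a ring of five atoms. The step drawn here, read from left to right, is a syn elimination of a thiosulfinate over five centres, giving a thiocarbonyl compound and a sulfenic acid.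

We locate that saddle point and the minima on both sides by optimising at B3LYP-D3(BJ)/def2-SVP in gas phase, and every other level is a single point on those geometries. How high is this one saddle point at each level? How far does each number stand from that of the geometry's own level? And what becomes of the energy between the two sides? For the energies, unless something else is named, barriers are counted from the reactant at its lowest located minimum and given in electronic energy, in the gas phase, at B3LYP-D3(BJ)/def2-SVP.

We take the shifts one line at a time. To begin, going from B3LYP-D3(BJ)/def2-SVP to B3LYP/6-31G(d)//B3LYP-D3(BJ)/def2-SVP, in electronic energy in the gas phase, raises the barrier, counted from the reactant at its lowest located minimum, by 3.5 kcal/mol. On the next line, going from B3LYP-D3(BJ)/def2-SVP to M06-2X/def2-TZVP//B3LYP-D3(BJ)/def2-SVP, in electronic energy in the gas phase, raises the barrier, counted from the reactant at its lowest located minimum, by 7.3 kcal/mol. One line down, going from B3LYP-D3(BJ)/def2-SVP to PBE0-D3(BJ)/def2-TZVP//B3LYP-D3(BJ)/def2-SVP, in electronic energy in the gas phase, raises the barrier, counted from the reactant at its lowest located minimum, by 5.9 kcal/mol. Two lines remain on the board. For the first of them, going from B3LYP-D3(BJ)/def2-SVP to ωB97M-V/def2-TZVP//B3LYP-D3(BJ)/def2-SVP, in electronic energy in the gas phase, raises the barrier, counted from the reactant at its lowest located minimum, by 9.5 kcal/mol, and for the second, going from B3LYP-D3(BJ)/def2-SVP to ωB97X-D/def2-TZVP//B3LYP-D3(BJ)/def2-SVP, in electronic energy in the gas phase, raises the barrier, counted from the reactant at its lowest located minimum, by 9.6 kcal/mol.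

Now we write up the barriers themselves, keeping the same order of lines. Level after level on the same structures (the saddle point and the minima on both sides, from B3LYP-D3(BJ)/def2-SVP), the barrier in electronic energy above the reactant at its lowest located minimum in the gas phase reads 14.8 kcal/mol at B3LYP-D3(BJ)/def2-SVP, 18.3 kcal/mol at B3LYP/6-31G(d), 22.1 kcal/mol at M06-2X/def2-TZVP, 20.7 kcal/mol at PBE0-D3(BJ)/def2-TZVP, 24.3 kcal/mol at ωB97M-V/def2-TZVP and 24.4 kcal/mol at ωB97X-D/def2-TZVP.

We turn to the two sides of the equation, with the thiosulfinate on the left and the sulfenic acid and the thiocarbonyl compound on the right. Going down the same lines, we start with a reaction energy of 14.5 kcal/mol in electronic energy between the separate, relaxed molecules of the two sides at B3LYP-D3(BJ)/def2-SVP in the gas phase and a reaction energy of 6.9 kcal/mol in electronic energy between the separate, relaxed molecules of the two sides at B3LYP/6-31G(d)//B3LYP-D3(BJ)/def2-SVP in the gas phase. The board continues with a reaction energy of 16.5 kcal/mol in electronic energy between the separate, relaxed molecules of the two sides at M06-2X/def2-TZVP//B3LYP-D3(BJ)/def2-SVP in the gas phase and a reaction energy of 23.4 kcal/mol in electronic energy between the separate, relaxed molecules of the two sides at PBE0-D3(BJ)/def2-TZVP//B3LYP-D3(BJ)/def2-SVP in the gas phase. It closes with a reaction energy of 18.6 kcal/mol in electronic energy between the separate, relaxed molecules of the two sides at ωB97M-V/def2-TZVP//B3LYP-D3(BJ)/def2-SVP in the gas phase and a reaction energy of 18.7 kcal/mol in electronic energy between the separate, relaxed molecules of the two sides at ωB97X-D/def2-TZVP//B3LYP-D3(BJ)/def2-SVP in the gas phase.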